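How high is the barrier for the motion in this molecule? Before any energy, look at the drawing, and read it with care: `n1c(c(O)c(n(C)[c:6]1[C@@H:7]1[CH2:2][N:10]([CH2:8][CH2:3][N:1]1[CH3:5])[C:9]([NH:4]CC)=O)=O)C(NCc1ccc(cc1)F)=O`. Both geometries and energies stem from a neural network potential, OrbMol v2. The part that moves is the ring C8-C3-N1-C7-C2-N10, where N1 and N10 stand opposite each other and the other ring atoms are all carbon. What happens here is a piperazine ring passing out of its chair. Now go round the ring and see what it carries. C2, C3 and C8 are plain methylene groups. N1 holds the methyl group C5. Its neighbour C7 is the one stereocentre of the ring, and it holds C6, a member of a pyrimidinone ring. That outer ring carries a methyl group on a nitrogen, a hydroxyl group and an amide, and the amide leads through a methylene group to a fluorophenyl ring. On the far side, N10 holds C9, the carbonyl carbon of a urea, and beyond C9 the nitrogen N4 bears an ethyl group. The drawing leaves the shape open, and you can put that to it as questions. Where do the groups on N1 and C7 stand? In the chair, C5 on N1 is axial and C6 on C7 is equatorial. Is this the lower chair of the pair? Whether this chair is the lower of the two was not computed. Where does the ring go from there? A chair stands at the start and a twist-boat at the end. What happens at N10, the ring atom that holds the urea? At the saddle point the total of the bond angles around N10 comes to 358°; it is about 355° in the chair and about 355° in the twist-boat. And how does the urea sit on the ring at that point? The twist about C9-N10 (zero when flat) is about 5° at the saddle point. The potential was trained to match ωB97M-V/def2-TZVPD. Now return to your opening question. Gas-phase electronic energy is meant, counted from the first minimum. The path passes through a saddle point 7.2 kcal/mol above the start. The path began from a single initial conformer. The end lies 5.5 kcal/mol above the start. That leaves 1.7 kcal/mol for the reverse step. Keep the whole walk tied to this one route through the ring. Other ways out of this chair, and the other chair, were not computed.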